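Start at the reactant end of the path, before any bond has started to change. Two separate molecules stand there, and the whole step as drawn reads `C/[N:4]=[N+:6](\C)[N-:5]C(=O)C(F)(F)F.C/[CH:7]=[CH:8]/OC(F)(F)F>>C[N:4]1[N:6](C)[N:5](C(=O)C(F)(F)F)[C@H:7](C)[C@H:8]1OC(F)(F)F`.

As drawn, from left to right, this step is a 1,3-dipolar cycloaddition of an azimine to an alkene.

What is the first molecule? It is a chain of three nitrogens, N4, N6 and N5, with N6 in the middle. N4 is joined to N6 by a double bond and carries a methyl group. N6 carries another methyl group and the formal positive charge. N5 is joined to N6 by a single bond, carries the formal negative charge and bears a trifluoroacetyl group: a carbonyl carbon sits on N5, and a trifluoromethyl group sits on that carbon.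

What is the other molecule? It is a carbon-carbon double bond between C7 and C8, with a substituent at each end. C7 carries a methyl group and one hydrogen. C8 carries one hydrogen and a trifluoromethoxy group, bound through its oxygen.

Which bonds form? There are two new bonds, one at each end of the nitrogen chain. N4-C8 forms, and it joins the methyl-bearing nitrogen to the carbon that bears the oxygen. N5-C7 forms, and it joins the nitrogen with the trifluoroacetyl group to the carbon with the methyl group.

What happens to the bonds already there? As drawn, none breaks. N4-N6 drops to a single bond, and C8-C7 drops to a single bond. The two formal charges on N6 and N5 are gone from the drawn product, which is neutral.

What does the product look like? A ring closes through N4, N6, N5, C7 and C8, and every atom of that ring keeps the group it brought. N4 and N6 each bear a methyl group, and N5 bears the trifluoroacetyl group. C7 bears its methyl group and C8 its trifluoromethoxy group, each beside one hydrogen. The two carbons are now neighbours through a single bond, with N5 on one and N4 on the other.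

What shape does the crossing between the two ends have? The transition state of this step is endo, and in it the reacting atoms form a ring of five atoms. Endo and exo go by the alkene's methyl group here, and not by its ether group.

Counted from the complex of the two partners, the energies are electronic, at B3LYP-D3(BJ)/def2-SVP in the gas phase; how far a bond has come is measured by the share made of its change in Wiberg bond order from end to end of the path. This step's barrier is 17.9 kcal/mol and its reaction energy -31.7 kcal/mol. At the saddle point N4-C8 measures 2.13 Å (bond order 0.36) and N5-C7 measures 2.16 Å (bond order 0.32).

On the mean the two forming bonds have come 34% of their way at the saddle point; the 45 steps of its class computed alike show a median of 39%, eight of ten between 35% and 41%: this step lies at the lower edge of that span, within a point of its end. Of these steps the half with a reaction energy of -26.9 kcal/mol or under has its saddle points at a median of 38%, the other half at 40%: in this class the bonds have come less far at the saddle points of the more downhill steps; this step is of the more downhill half. Three classes computed alike, in the order of their median reaction energies, each with that median and with the median of how far the bonds have come at its saddle points: 149 steps of the kind a 1,3-dipolar cycloaddition of a nitrile imine to an alkyne: -107.9 kcal/mol, 15%; this step's own class, 45 steps: -26.9 kcal/mol, 39%; 409 steps of the kind a retro-hetero-Diels-Alder loss of carbon dioxide from a 3,6-dihydro-2-pyranone to a diene: -0.4 kcal/mol, 53%. Within 4 points of the median of this step's class: there lie eight of ten or more of its steps, and so much a next step of the class has to allow for; less far the more downhill that next step is.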